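`[H]/N=[C:7](/[O:1]C)[NH:9][CH:4]=C`

The forecaster thought at once of a four-centre exchange, and it pictured O1, C7, N9 and C4 closing a small ring at the saddle point.

What do the drawn structures say? The reactant is `[H]/N=[C:7](/[O:1]C)[NH:9][CH:4]=C`. In it the methoxy oxygen O1 sits on C7, and N9 joins C7 to the vinyl carbon C4. The products are `C=[CH:4][O:1]C` and `N=[C:7]=[NH:9]`. Between these pictures C4-O1 forms, N9-C4 breaks and C7-O1 breaks. The reacting atoms make a ring of four atoms at the transition state.

How high did the forecaster put the barrier? The forecaster reasoned that exchanges through so small a ring should be costly, since the breaking and forming bonds would overlap poorly. It thought that lone pairs on O1 and N9 could ease the cost. The forecaster concluded that the barrier would all the same lie above those of ordinary pericyclic reactions.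

Where did it put the transition state? The forecaster judged both sides of the step to be well stabilised, so it expected a transition state of central character.

What lengths did it picture? The forecaster assumed that forming and breaking would run evenly. It expected the bond from O1 to C7 to be stretched but bonding, and it expected the new bond from O1 to C4 to be the longer of the two.

What does the saddle point look like? The calculation gives C4-O1 at 1.64 Å and N9-C4 at 1.90 Å and C7-O1 at 1.58 Å at the transition state.

How are bond orders and charges meant here? A word on definitions: the charges are IAO charges and the bond orders are of Wiberg's kind, in the IAO basis, at B3LYP-D3(BJ)/def2-SVP on the data set's geometries.

How far has each bond changed? On the new bond: C4-O1 has made 57% of its change in bond order at the transition state. On the two breaking bonds: N9-C4 has made 58% of its change in bond order, and C7-O1 has made 37% of its change in bond order. As an overall figure, on average the three forming and breaking bonds stand at 51% of their change in bond order. The calculation also gives a synchronicity of 0.86 at the transition state.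

What of the fourth side of the ring? For it the calculation gives an N9-C7 bond order of 1.42 at the transition state.

Where does the charge sit? The calculation puts -0.49 e on N9 and 0.40 e on C7. On the other two ring atoms it puts -0.25 e on O1 and 0.11 e on C4.

How are the energies counted? By convention, what follows is electronic energy at B3LYP-D3/TZVP in the gas phase wherever nothing else is named, with each barrier counted from the reactant as the data set optimised it on its own.

The RGD1 data set gives the energies, at B3LYP-D3/TZVP; ours, on the set's geometries, are the bond orders and charges, at B3LYP-D3(BJ)/def2-SVP; the set assigned the saddle point to this reaction with a trained classifier, and it reports no path followed from it at a DFT level.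

How high is the climb? The calculation gives an 85.0 kcal/mol barrier in electronic energy at B3LYP-D3/TZVP in the gas phase (above the reactant as the data set optimised it on its own).

How do the two sides compare? The calculation gives a 23.3 kcal/mol reaction energy in electronic energy at B3LYP-D3/TZVP in the gas phase (between the molecules of the two sides, each as the data set optimised it on its own).

And the way back? For that direction the calculation gives a 61.7 kcal/mol reverse barrier in electronic energy at B3LYP-D3/TZVP in the gas phase (above the separate products, each as the data set optimised it on its own).

Now the verdicts, item by item. On the character of the transition state: the blind forecast that the transition state would be central holds: this is a central transition state.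

On the new carbon-oxygen bond: the blind forecast of 1.95 Å for C4-O1 at the transition state came out 0.31 Å too long.

On the breaking carbon-oxygen bond: the forecast of 1.80 Å for C7-O1 came out 0.22 Å too long.

On the barrier: the blind forecast of 46.0 kcal/mol for the barrier in electronic energy at B3LYP-D3/TZVP in the gas phase (above the reactant as the data set optimised it on its own) came out 39.0 kcal/mol too low.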